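Seeing `C[CH2:8]C.N/[N:4]=[CH:3]/N>>C[CH:8](C)[C@@H:3](N)[NH:4]N`, the forecaster thought of a four-center addition of a carbon-hydrogen bond across a carbon-nitrogen double bond. Before I follow that thought, I read the drawing for myself. Partner A is `C[CH2:8]C`, which bears H8 and C8, and partner B is `N/[CH:3]=[N:4]/N`, which bears C3 and N4. C8 is the middle carbon of a chain of three and carries H8. C3 carries an amino group and is double-bonded to N4. N4 carries an amino group of its own. The drawing commits me to this much: C8-C3 forms, H8-N4 forms, C8-H8 breaks, and C3-N4 drops to a single bond. In the product, C3 is bonded to C8, to N4, to an amino nitrogen and to its own hydrogen. N4 keeps its amino group and now holds the former H8. At the transition state, C8, H8, N4 and C3 make a ring of four atoms. That settles the atoms. Now back to the reasoning from the structures.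

The forecaster judged this alkane carbon-hydrogen bond to be among the least activated bonds one can ask to break. Nothing polar or radical-stabilizing was expected to help. The forecaster pictured the hydrogen crossing a tight ring as a proton-like atom. The forecaster reasoned that the lone pairs of the amino groups would push density into the double bond. It reasoned that C3 would then be less electrophilic and N4 only modestly basic. That push was thought to reduce the driving force of the addition. The forecaster thought the concerted hydrogen transfer disfavored by symmetry. From all this it guessed a figure for the barrier above the complex of the two partners.

The forecaster expected the new carbon-carbon bond to trail the hydrogen motion, and it guessed a length for C8-C3. The hydrogen should sit roughly midway between C8 and N4, and the forecaster guessed a length for H8-N4 from that picture. The forecaster reasoned that an addition with mild driving force at best should have its transition state near the middle of the path. It judged the transition state central.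

I write those down and go to the calculation. Unless something else is named, an energy here is an electronic energy at ωB97M-V/def2-TZVP on geometries from B3LYP-D3(BJ)/def2-SVP in the gas phase, and a barrier is counted from the complex of the two partners. I start with the cost of bending each partner into shape. The electronic distortion energy of partner B at B3LYP-D3(BJ)/def2-SVP in the gas phase, 15.5 kcal/mol, is smaller than that of partner A, 46.1 kcal/mol. Next I put the pieces of the energy side by side. The 46.1 kcal/mol of electronic energy to distort partner A, the 15.5 kcal/mol of electronic energy to distort partner B and the electronic interaction energy of 20.3 kcal/mol between them add up to the barrier of 81.9 kcal/mol in electronic energy above the separated molecules at B3LYP-D3(BJ)/def2-SVP in the gas phase. Now the height of the saddle point above the complex. The calculation gives a barrier in electronic energy above the complex of the two partners at ωB97M-V/def2-TZVP//B3LYP-D3(BJ)/def2-SVP in the gas phase that comes to 87.9 kcal/mol. The blind forecast of 62.0 kcal/mol for the barrier in electronic energy above the complex of the two partners at ωB97M-V/def2-TZVP//B3LYP-D3(BJ)/def2-SVP in the gas phase came out 25.9 kcal/mol too low.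

The whole step comes next, from one end of the path to the other. For it the computed figure is a reaction energy in electronic energy between the minima at the two ends of the path at ωB97M-V/def2-TZVP//B3LYP-D3(BJ)/def2-SVP in the gas phase that comes to -6.1 kcal/mol.

I turn to the geometry, with the carbon-carbon bond. The product holds C8-C3 measuring 1.55 Å at the product end of the path. The saddle point holds C8-C3 measuring 2.37 Å at the transition state. The forecast of 2.15 Å for C8-C3 came out 0.22 Å too short.

Over to the nitrogen. There I find H8-N4 measuring 1.02 Å at the product end of the path. The saddle point has H8-N4 measuring 1.25 Å at the transition state. The forecast of 1.35 Å for H8-N4 came out 0.10 Å too long, which counts as a hit.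

The carbon-hydrogen bond still needs its numbers. It starts from C8-H8 measuring 1.10 Å at the reactant end of the path and stands with C8-H8 measuring 1.57 Å at the transition state. The hydrogen thus sits nearer to N4 than the forecaster's guess of roughly midway had it.

Lengths alone leave me short of a measure, so I take another one. By bond order is meant the Wiberg bond order in the IAO basis, by charge the IAO charge, at B3LYP-D3(BJ)/def2-SVP. The optimised structure carries C8-C3 with a bond order of 0.23 at the transition state, H8-N4 with a bond order of 0.44 and C8-H8 with a bond order of 0.26. The drawn double bond stands as C3-N4 with a bond order of 1.14.

Then the electrons between the two molecules. Partner A has taken up 0.13 e of charge at the transition state, and partner B has given up 0.13 e of charge at the transition state. The frontier orbitals of the partners get one look as well. The gap from the HOMO of partner A to the LUMO of partner B at B3LYP-D3(BJ)/def2-SVP, 9.8 eV, is larger than the gap from the HOMO of partner B to the LUMO of partner A at B3LYP-D3(BJ)/def2-SVP, 6.8 eV.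

Last comes the position of the saddle point on the path. The path has a single stage. For the new carbon-carbon bond, C8-C3 stands at 24% of its change in bond order at the transition state. For the new bond to hydrogen, H8-N4 stands at 48% of its change in bond order. For the bond that goes, C8-H8 stands at 72% of its change in bond order. Across the set, the three forming and breaking bonds have made 48% of their change in bond order on average, with a synchronicity of 0.75 at the transition state. The blind forecast that the transition state would be central holds: the saddle point is central.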